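A forecaster working blind saw the structures and nothing computed: no energy, no length, no charge. The reaction as drawn is `CC/[CH:6]=[N+:9](\C)[CH2-:3].C/[CH:1]=[CH:8]/C>>CC[C@@H:6]1[N:9](C)[CH2:3][C@@H:8](C)[C@@H:1]1C`. The step drawn here, read from left to right, is a 1,3-dipolar cycloaddition of an azomethine ylide to an alkene. Partner A is `[CH2-:3]/[N+:9](C)=[CH:6]/CC`, which bears C3, C6 and N9, and partner B is `C/[CH:1]=[CH:8]/C`, which bears C1 and C8. In partner A, N9 carries a positive formal charge and a methyl group, and it stands between C3 and C6. C3 is a methylene end with a negative formal charge, and C6 bears an ethyl group. In partner B, C1 and C8 each bear a methyl group. The drawing shows two new bonds, C6-C1 and C3-C8, and a ring of five atoms closes. C6-N9 and C1-C8 each drop to a single bond.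

The forecaster pictured partner A as a soft dipole with a small gap between its frontier orbitals. Partner B was expected to offer little electronic help, with only methyl groups on its double bond. The forecaster judged the orbital match to be modest, so a real barrier should stand above the separated partners. The forecaster argued that C3 would carry the larger share of the negative charge and would meet C8 with no substituent of its own. C6 was expected to have the harder approach, with its ethyl group and a methyl group on C1. C3-C8 should therefore be the shorter bond at the saddle point and C6-C1 the longer one. Both distances were expected to remain well above those of finished single bonds. Ring formation was expected to be exothermic. The forecaster concluded that the transition state would be early.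

For the energies that come next, energies are given in electronic energy at ωB97M-V/def2-TZVP//B3LYP-D3(BJ)/def2-SVP in the gas phase and a barrier is counted from the separated molecules, unless something else is named. The two partners meet in a complex, and the calculation gives a 4.2 kcal/mol barrier at ωB97M-V/def2-TZVP//B3LYP-D3(BJ)/def2-SVP in the gas phase, in electronic energy, above the complex of the two partners. The same saddle point also carries a -0.3 kcal/mol barrier at ωB97M-V/def2-TZVP//B3LYP-D3(BJ)/def2-SVP in the gas phase, in electronic energy, above the separated molecules. The blind forecast of 13.0 kcal/mol for the barrier in electronic energy above the separated molecules at ωB97M-V/def2-TZVP//B3LYP-D3(BJ)/def2-SVP in the gas phase was 13.3 kcal/mol too high. Counted from the separated molecules this barrier is negative: the two first bind to a complex 4.5 kcal/mol below them, and the saddle point still lies below where they started.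

The geometry of the saddle point comes next. The optimised structure has a C6-C1 distance of 2.51 Å at the transition state. The forecast of 2.35 Å for C6-C1 was 0.16 Å too short. At the other new bond stands a C3-C8 distance of 2.51 Å. The forecast of 2.20 Å for C3-C8 was 0.31 Å too short. The product has a C6-C1 distance of 1.57 Å at the product end of the path and a C3-C8 distance of 1.55 Å.

Reaching the saddle-point geometry costs each partner energy. The electronic distortion energy of partner A at B3LYP-D3(BJ)/def2-SVP in the gas phase, 4.8 kcal/mol, and that of partner B, 5.3 kcal/mol, are about the same. Against this stands an electronic interaction energy of -13.0 kcal/mol between the two distorted partners at the transition state at B3LYP-D3(BJ)/def2-SVP in the gas phase.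

The electronic side of the same structure remains. For this, by bond order is meant the Wiberg bond order in the IAO basis, by charge the IAO charge, at B3LYP-D3(BJ)/def2-SVP. The new bonds show a bond order of 0.23 for C6-C1 at the transition state and a bond order of 0.24 for C3-C8. Among the bonds already present, the saddle point has a bond order of 1.32 for C6-N9, a bond order of 1.66 for C1-C8 and a bond order of 1.31 for C3-N9. C3-C8 and C6-C1 are about equally far along at the transition state. The two forming bonds have made 21% of their change in bond order on average at the transition state. The path runs in one stage. The blind forecast that the transition state would be early holds: the transition state is early.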